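Student: How high is the barrier for this loss of methane, and how close did a guess made from the drawings alone come?

Let us begin with what the forecaster could see. It had the drawn structures, the list of bonds that change, the level of theory and the medium. It had no energy, no distance and no bond order from the calculation.

The reactant is `CCOCC#N`, written with labels as `N#C[CH2:4][O:5][CH2:8][CH3:9]`. C4 bears the cyano group and the hydrogen H4, and it is joined through the ether oxygen O5 to the methylene carbon C8, which bears the methyl carbon C9. In this step C4-H4 breaks, C9-C8 breaks and C9-H4 forms. The methyl group leaves with H4 as methane, `C`. What remains is `C=[O+]C=C=[N-]`, drawn with a positive formal charge on oxygen and a negative one on nitrogen.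

The forecaster reasoned that two strong bonds would have to be given up in one step. It thought that the new bond to hydrogen and the double bond at a positively charged oxygen would be poor compensation. The forecaster judged that oxygen would tolerate this role badly, and it pictured the charge-separated product as high in energy. From this cost the forecaster inferred how high the barrier should be. It reasoned further that so costly a step should have a late transition state. The forecaster expected C4-H4 to be well stretched there and expected C9-H4 to be close to its final length.

Now to the calculation, geometry before energy. The reacting atoms form a ring of five atoms at the saddle point, and the calculation gives C9-H4 at 1.31 Å and C4-H4 at 1.50 Å and C9-C8 at 2.26 Å at the transition state. For reference, the path starts with C4-H4 measuring 1.11 Å at the reactant end of the path and C9-C8 measuring 1.52 Å. The saddle point has a single imaginary frequency of 1217i cm-1.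

To say how far each bond has come we need a definition: by bond order is meant the Wiberg bond order in the IAO basis, by charge the IAO charge, at B3LYP-D3(BJ)/def2-SVP. On that scale, the three forming and breaking bonds have made 59% of their change in bond order on average at the transition state. The calculation also finds that the path has a single stage.

For the energies a convention is needed: unless something else is named, an energy here is an electronic energy at ωB97M-V/def2-TZVP on geometries from B3LYP-D3(BJ)/def2-SVP in the gas phase, and a barrier is counted from the minimum at the reactant end of the path. With three functionals, the same saddle point gives a barrier in electronic energy above the minimum at the reactant end of the path in the gas phase of 84.9 kcal/mol at B3LYP-D3(BJ)/def2-SVP, 91.9 kcal/mol at M06-2X/def2-TZVP and 92.0 kcal/mol at ωB97M-V/def2-TZVP. Across the whole step the calculation gives a reaction energy of 65.1 kcal/mol in electronic energy between the minima at the two ends of the path at ωB97M-V/def2-TZVP//B3LYP-D3(BJ)/def2-SVP in the gas phase.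

Now the guesses, one at a time. On the height of the climb, the blind forecast of 98.0 kcal/mol for the barrier in electronic energy above the minimum at the reactant end of the path at ωB97M-V/def2-TZVP//B3LYP-D3(BJ)/def2-SVP in the gas phase came out 6.0 kcal/mol too high. On the position of the saddle point along the path, the blind forecast that the transition state would be late does not hold: this is a central transition state. On the bond to the methyl carbon, the blind forecast of 1.35 Å for C9-H4 at the transition state came out 0.04 Å too long, which counts as a hit. On the bond at the cyano-bearing carbon, the forecast of 1.45 Å for C4-H4 came out 0.05 Å too short, which counts as a hit.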